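Which groups sit on the reacting atoms of `C[C@@H:5]1[CH:3]=[C:4](C(F)F)[CH2:1][C:9](=O)[O:2]1>>C/[CH:5]=[CH:3]/[C:4](C(F)F)=[CH2:1].O=[C:9]=[O:2]`? A methyl group is bonded to C5, next to the ring oxygen O2, and a difluoromethyl group is bonded to C4. C1 is a ring methylene between C4 and the carbonyl carbon C9.

What changes in the ring? The ring of the reactant has six atoms: C1, C4, C3, C5, O2 and C9. C1-C9 and C5-O2 break. C1-C4 rises to a double bond, C3-C5 rises to a double bond, and C4-C3 drops to a single bond. O2-C9 rises to a double bond in the carbon dioxide that leaves. The step drawn here, read from left to right, is a retro-hetero-Diels-Alder loss of carbon dioxide from a 3,6-dihydro-2-pyranone to a diene.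

How hard should this be? The forecaster reasoned that two strong sigma bonds must be well stretched before the new pi bonds are formed. The methyl group on C5 should stabilize a partial positive charge there and should lower the barrier somewhat. The difluoromethyl group was expected to act mostly as a spectator.

And the balance of the whole step? Carbon dioxide should release the large stabilization of its two carbon-oxygen double bonds. The diene should gain conjugation. Two sigma bonds traded for two pi bonds would count against that. The forecaster expected a step that runs downhill on balance.

How high is the climb? Energies are given in electronic energy at ωB97M-V/def2-TZVP//B3LYP-D3(BJ)/def2-SVP in the gas phase, unless something else is named, and a barrier is counted from the reactant at its lowest located minimum. The calculation gives a 43.3 kcal/mol barrier in electronic energy above the reactant at its lowest located minimum at ωB97M-V/def2-TZVP//B3LYP-D3(BJ)/def2-SVP in the gas phase. The blind forecast of 41.0 kcal/mol for the barrier in electronic energy above the reactant at its lowest located minimum at ωB97M-V/def2-TZVP//B3LYP-D3(BJ)/def2-SVP in the gas phase lies 2.3 kcal/mol under the calculated value.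

Now the two sides of the step. The computed balance is a reaction energy in electronic energy between the separate, relaxed molecules of the two sides at ωB97M-V/def2-TZVP//B3LYP-D3(BJ)/def2-SVP in the gas phase that comes to 3.7 kcal/mol. The blind forecast of -12.0 kcal/mol for the reaction energy in electronic energy between the separate, relaxed molecules of the two sides at ωB97M-V/def2-TZVP//B3LYP-D3(BJ)/def2-SVP in the gas phase lies 15.7 kcal/mol under the calculated value.

What does the same saddle point give at other levels? On the geometries optimised at B3LYP-D3(BJ)/def2-SVP, the saddle point's and those of the minima on both sides, the barrier in electronic energy above the reactant at its lowest located minimum in the gas phase comes to 37.2 kcal/mol at B3LYP-D3(BJ)/def2-SVP, 34.7 kcal/mol at B3LYP-D3(BJ)/def2-TZVP, 40.0 kcal/mol at PBE0-D3(BJ)/def2-TZVP, 42.2 kcal/mol at ωB97X-D/def2-TZVP and 43.3 kcal/mol at ωB97M-V/def2-TZVP.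

Each shift starts from the level of the geometries. Staying with the same functional, going from B3LYP-D3(BJ)/def2-SVP to B3LYP-D3(BJ)/def2-TZVP//B3LYP-D3(BJ)/def2-SVP, in electronic energy in the gas phase, lowers the barrier, counted from the reactant at its lowest located minimum, by 2.5 kcal/mol. With the functional changed too, going from B3LYP-D3(BJ)/def2-SVP to PBE0-D3(BJ)/def2-TZVP//B3LYP-D3(BJ)/def2-SVP, in electronic energy in the gas phase, raises the barrier, counted from the reactant at its lowest located minimum, by 2.8 kcal/mol. Likewise, going from B3LYP-D3(BJ)/def2-SVP to ωB97X-D/def2-TZVP//B3LYP-D3(BJ)/def2-SVP, in electronic energy in the gas phase, raises the barrier, counted from the reactant at its lowest located minimum, by 5.0 kcal/mol.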